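Let us stand at the reactant end, where every bond is still as drawn. On one side of the board we have the silyl azide `C[Si](C)(C)[N:3]=[N+:6]=[N-:7]`, on the other the alkene `C/[CH:9]=[CH:2]/C`. In the azide, N3 carries the trimethylsilyl group and is joined to N6, the middle nitrogen with the formal positive charge; N6 is joined to N7, the terminal nitrogen with the formal negative charge. In the alkene, C9 and C2 are the two carbons of the double bond, each with one methyl group and one hydrogen, and the methyl groups are trans to one another.

Now the product, `C[Si](C)(C)[N:3]1[N:6]=[N:7][C@H:2](C)[C@H:9]1C`. It is a ring of five atoms as drawn: N3, N6, N7, C2 and C9. Two bonds form to close it. N3-C9 is a new bond from the silylated nitrogen to one alkene carbon, and N7-C2 is a new bond from the terminal nitrogen to the other alkene carbon. Inside the alkene, C9-C2 drops to a single bond. Inside the azide, N3-N6 drops to a single bond as well. At the transition state the reacting atoms form a ring of five atoms, the same five that we have just listed.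

What do we want to know as we walk along the path? How high is the climb? Where on the path does the transition state lie? At what stage does each of the two new bonds reach the midpoint of its change? And is there any resting place on the way?

We need two conventions on the board. For the bonds, by bond order is meant the Wiberg bond order in the IAO basis. For the energies, what follows is electronic energy at B3LYP-D3(BJ)/def2-SVP in the gas phase wherever nothing else is named, with each barrier counted from the complex of the two partners.

We look at the two gaps between the partners, nitrogen to carbon on each side, near the start of the stretch: 4% into the stretch of the path in which the bonds change, the electronic energy at B3LYP-D3(BJ)/def2-SVP in the gas phase stands at 12.6 kcal/mol above the complex of the two partners; N3-C9 is 2.48 Å long (bond order 0.06), N7-C2 is 2.54 Å long (0.06).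

Next we ask about the top. In the calculation the transition state lies at 44% of the stretch of the path in which the bonds change, and judged by how far the bond changes have come, the transition state is early. As for the height, the path itself has a barrier of 22.8 kcal/mol in electronic energy above the complex of the two partners at B3LYP-D3(BJ)/def2-SVP in the gas phase. On the same geometries, the second method gives a barrier of 27.2 kcal/mol in electronic energy above the complex of the two partners at ωB97M-V/def2-TZVP//B3LYP-D3(BJ)/def2-SVP in the gas phase.

Now the two new bonds, each followed on its own. On the side of the silylated nitrogen, N3-C9 reaches half of its change at 55% of the stretch of the path in which the bonds change. On the side of the terminal nitrogen, N7-C2 reaches half of its change at 52% of that stretch.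

Is there a resting place between the ends? The computed profile settles that: the path runs in one stage.

What remains is to look beyond the top, on the product side, again at the same two nitrogen-carbon contacts and at the energy that goes with them: 74% into the stretch of the path in which the bonds change, the electronic energy at B3LYP-D3(BJ)/def2-SVP in the gas phase stands at 11.5 kcal/mol above the complex of the two partners; N3-C9 is 1.86 Å long (bond order 0.70), N7-C2 is 1.79 Å long (0.76).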